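The bonds to be made and broken are read from the atom labels of the reaction `COC(=O)[c:6]1c(=O)o[cH:9][cH:7][cH:2]1.C1CC1[CH:4]=[CH2:1]>>COC(=O)[C@:6]12C(=O)O[C@H:9]([CH:7]=[CH:2]1)[CH2:1][C@@H:4]2C1CC1`. Two bonds form, C6-C4 and C9-C1, and each joins a carbon of the pyrone `COC(=O)c1cccoc1=O` to a carbon of the alkene `C=CC1CC1`. All atoms of both reactants remain in the product `COC(=O)[C@]12C=C[C@H](C[C@@H]1C1CC1)OC2=O`, and what is given up elsewhere is bond order between atoms that stay joined.

As drawn, from left to right, this step is a Diels-Alder reaction of a 2-pyrone with an alkene.

The pyrone is a six-membered ring made up of C6, the lactone carbonyl carbon, the ring oxygen, C9, C7 and C2. Written with localised bonds, it holds two carbon-carbon double bonds, C6-C2 and C7-C9, linked through C2-C7. In the product, C6-C2 drops to a single bond, C7-C9 drops to a single bond, and C2-C7 rises to a double bond. On the side of the alkene, C4-C1 drops to a single bond.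

The reacting atoms differ in what they carry. C6 has no hydrogen: it bears the methyl ester group and is also bonded to the lactone carbonyl carbon. C9, at the other end of the four-carbon unit, bears one hydrogen and is bonded to the ring oxygen. C2 and C7, between these two ends, bear one hydrogen each. In the alkene, C4 bears one hydrogen and the cyclopropyl group, whereas C1 is a methylene end. The new bonds therefore pair the ester-bearing C6 with the cyclopropyl-bearing C4, and the oxygen-bound C9 with the methylene carbon C1.

The product is a bridged bicyclic lactone. C6 and C9 are its bridgeheads, and three bridges of two atoms each connect them: the lactone carbonyl carbon with the ring oxygen, C2 with C7, and C4 with C1. C6 is now bonded to four carbons: the ester carbon, the lactone carbonyl carbon, C2 and C4. C9 is bonded to the ring oxygen, C7, C1 and its hydrogen. The three-membered ring of the cyclopropyl group stands intact on C4, and the ester group stays on C6. The product is drawn with a defined configuration at C6, C9 and C4.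

A bond's progress is the share made of its change in Wiberg bond order from end to end of the path; the energies, electronic, in the gas phase, at B3LYP-D3(BJ)/def2-SVP, count from the complex of the two partners. 21.6 kcal/mol is the barrier, -17.9 kcal/mol the reaction energy. At the saddle point C6-C4 measures 2.47 Å (bond order 0.26) and C9-C1 measures 2.02 Å (bond order 0.48). On the mean the two forming bonds have come 38% of their way at the saddle point; the 181 steps of its class computed alike show a median of 40%, eight of ten between 37% and 43%: this step lies at the lower edge of that span, within a point of its end. Up to a reaction energy of -14.4 kcal/mol, their median, these steps make up the more downhill half, with saddle points at a median of 40%; the other half at 41%: within a point of each other: in this class the two halves do not part; this step is of the more downhill half. Beside two other classes computed alike, from the most downhill on, each with its median reaction energy and the median of how far the bonds have come at its saddle points: a diimide reduction of an alkene, 231 steps: -71.4 kcal/mol, 21%; this step's class, 181 steps: -14.4 kcal/mol, 40%; a retro-Diels-Alder loss of an alkyne from a 7-oxanorbornadiene to a furan, 224 steps: +11.2 kcal/mol, 60%. A next step of this step's class has 3 points to allow for around the class's median: eight of ten or more of its steps keep within that. With the geometries unchanged, a better level, ωB97M-V/def2-TZVP, gives this step a reaction energy of -25.3 kcal/mol. At ωB97M-V/def2-TZVP the median reaction energy for this step's class would be about -21 kcal/mol in place of -14.4 kcal/mol.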